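How high is the barrier for this step at palladium? The step is drawn here: `[Pd:4]([C@H:5]([CH2:3]c1c(cccc1)/C=C/C(=O)Nc1ccc(cc1)C1NCCN=1)C(OC)=O)([Br:2])<-[P:1](C(C)C)(C(C)C)C(C)C>>[PdH:4]<-1(<-[CH:3](=[CH:5]1C(=O)OC)c1c(/C=C/C(=O)Nc2ccc(C3=NCCN3)cc2)cccc1)(<-[P:1](C(C)C)(C(C)C)C(C)C)[Br:2]`. The source of the energies and geometries is the neural network potential OrbMol v2. Read the start first, walking outward from the metal. Pd4 holds C5 by a single bond, C5 carries a methyl ester, and C5-C3 leads on to the carbon that bears H3 and a benzene ring. The neighbouring position on that ring bears an alkenyl amide arm; its nitrogen sits on a second benzene ring, and that ring ends, at its para position, in an imidazoline ring. At the start Pd4 holds triisopropylphosphine and bromide. The arm and its rings read the same on both sides of the step, and the atoms to watch are H3, C3 and C5. What happens here is a beta-hydride elimination at palladium. In the drawing Pd4-H3 forms while C3-H3 breaks; C3 joins Pd4 as part of the bound alkene. In the final form C3 keeps its benzene ring and C5 keeps its ester.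

The drawing leaves several matters open. Is H3 already in touch with the metal before the step begins? Though it is not drawn, at the start H3 and C3 are already held by Pd4, an agostic contact. Which atom stands across the metal from which? At the start C5 stands across Pd4 from P1, at the end the former H3 from Br2, and no rearranged form was calculated. How do the groups sit on the new alkene? At the end the two groups on the bound alkene stand on opposite sides of the double bond.

Now follow the shape through the three points. How far has H3 travelled at the transition state? C3-H3 runs from 1.22 Å in the first minimum to 1.68 Å at the saddle point; at the saddle point Pd4-H3 is 1.56 Å, in the second minimum 1.53 Å. What happens to the carbon link that becomes the alkene? C5-C3 moves from 1.48 Å through 1.40 Å at the saddle point to 1.36 Å. How does the metal hold those carbons along the way? Pd4-C3 goes from 2.31 Å in the first minimum to 2.29 Å at the saddle. At the transition state Pd4-C5 comes to 2.16 Å; it is 2.05 Å in the first minimum and 2.33 Å in the second minimum. And what of the ligands that stay on the metal? Pd4-P1 is 2.37 Å in the first minimum, 2.32 Å at the saddle point and 2.26 Å in the second minimum. At the transition state Pd4-Br2 measures 2.50 Å; it is 2.45 Å in the first minimum and 2.54 Å in the second minimum. The angle C5-Pd4-Br2 goes from 91° through 89° in the transition structure to 81°.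

Back to the opening question, and to the energies. OrbMol v2 was fitted to ωB97M-V/def2-TZVPD; a small network trained at that level on like steps corrected its electronic energies. Zero-point energy is not part of the electronic energies, and a hydrogen moves in this step. Gas-phase electronic energy is meant, counted from the first minimum. The step passes over a barrier that comes to 2.1 kcal/mol. A single starting conformer stands behind the barrier. How far does the final form lie from the start? Counted from the start, the final form is 2.4 kcal/mol lower. One barrier of the step, forward or back, is near the error of the method. Just this one step of the cycle was computed.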